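Let us start with the bonds. In `Clc1ccc([C:8]([O:1][CH2:3][CH:2]=[CH2:9])=[CH2:7])cc1` a new bond C7-C9 forms between the methylene end of the enol ether and the terminal carbon of the allyl group. The bond O1-C3 breaks. Around these two events the drawn double bonds move along. C8-O1 rises to a double bond, and C3-C2 rises to a double bond. C7-C8 drops to a single bond, and C2-C9 drops to a single bond. What we draw on the right is the ketone `Clc1ccc([C:8](=[O:1])[CH2:7][CH2:9][CH:2]=[CH2:3])cc1`, with the chlorophenyl ring still attached to C8 and untouched by any of this.

If we trace the reacting atoms round, O1, C3, C2, C9, C7 and C8, they close a ring of six atoms at the transition state, and the optimised saddle point has it as a chair.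

Now the question we came to the board for. How high is the barrier of this one step? And when somebody quotes that height, which number do they mean? We have to fix a convention before we write anything down: energies are given in electronic energy at ωB97M-V/def2-TZVP//B3LYP-D3(BJ)/def2-SVP in the gas phase, unless something else is named, and a barrier is counted from the reactant at its lowest located minimum. With that settled, the calculation finds a barrier in electronic energy above the reactant at its lowest located minimum at ωB97M-V/def2-TZVP//B3LYP-D3(BJ)/def2-SVP in the gas phase that comes to 29.6 kcal/mol.

What do the same geometries give when we change only the level? Side by side, the barrier in electronic energy above the reactant at its lowest located minimum in the gas phase, always with the saddle point and the minima on both sides as optimised at B3LYP-D3(BJ)/def2-SVP, comes to 24.7 kcal/mol at B3LYP-D3(BJ)/def2-SVP, 23.7 kcal/mol at B3LYP-D3(BJ)/def2-TZVP, 27.0 kcal/mol at PBE0-D3(BJ)/def2-SVP and 29.6 kcal/mol at ωB97M-V/def2-TZVP. We can also read each against the level of the geometry itself. For the change of basis, in electronic energy in the gas phase, the change from B3LYP-D3(BJ)/def2-SVP to B3LYP-D3(BJ)/def2-TZVP//B3LYP-D3(BJ)/def2-SVP lowers the barrier, counted from the reactant at its lowest located minimum, by 1.1 kcal/mol. For the change of functional, in electronic energy in the gas phase, the change from B3LYP-D3(BJ)/def2-SVP to PBE0-D3(BJ)/def2-SVP//B3LYP-D3(BJ)/def2-SVP raises the barrier, counted from the reactant at its lowest located minimum, by 2.3 kcal/mol.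

That leaves the medium, again on the same saddle point. What does a continuum around the molecule do to the height? In one model of toluene, going from the gas phase to a conductor-like polarizable continuum model of toluene at B3LYP-D3(BJ)/def2-SVP, in electronic energy, moves the barrier, counted from the reactant at its lowest located minimum, by 0.5 kcal/mol, which counts as about the same. In the other, going from the gas phase to the SMD (solvation model based on density) continuum model of toluene at B3LYP-D3(BJ)/def2-SVP, in electronic energy, moves the barrier, counted from the reactant at its lowest located minimum, by 0.7 kcal/mol, which counts as about the same. And for acetonitrile, going from the gas phase to the SMD (solvation model based on density) continuum model of acetonitrile at B3LYP-D3(BJ)/def2-SVP, in electronic energy, moves the barrier, counted from the reactant at its lowest located minimum, by 1.0 kcal/mol, which counts as about the same.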